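Bonds to make in `c1ccc(-[c:6]2[cH:8][cH:3]o[cH:1]2)cc1.FC(F)(F)[CH:9]=[O:7]>>FC(F)(F)[C@H:9]1[C@H:3]2O[C@H:1]([C:6](c3ccccc3)=[CH:8]2)[O:7]1`: C3-C9 and C1-O7. C3 and C1 are the two ring carbons bonded to the furan oxygen, C9 is the aldehyde carbon carrying the trifluoromethyl group, and O7 is its oxygen. Reading across the two sides, C9-O7 drops to a single bond, C3-C8 and C6-C1 each drop to a single bond, and C8-C6 rises to a double bond. The phenyl group stays on C6. The furan oxygen stays bonded to both C3 and C1, and in the product a second link joins those two carbons through C9 and O7.

The step drawn here, read from left to right, is a hetero-Diels-Alder reaction of a diene with a heterodienophile.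

At the saddle point the reacting atoms form a ring of six atoms, and its shape is exo. The saddle point and the minima on both sides were optimised at B3LYP-D3(BJ)/def2-SVP; every other level in these notes is a single point on those structures. How far does each level's barrier lie from the one at the geometry's own level? How high is it in each case? And where does the reaction energy land?

Convention for these notes: the level is B3LYP-D3(BJ)/def2-SVP in the gas phase, the energies are given in electronic energy and a barrier is counted from the separated molecules, unless something else is named.

Shifts come first, level by level. On this saddle point, going from B3LYP-D3(BJ)/def2-SVP to B3LYP/6-31G(d)//B3LYP-D3(BJ)/def2-SVP, in electronic energy in the gas phase, raises the barrier, counted from the separated molecules, by 4.9 kcal/mol. For the dispersion term there is a separate entry: at B3LYP-D3(BJ)/def2-SVP, in electronic energy, the D3(BJ) dispersion term lowers the barrier, counted from the separated molecules, by 6.4 kcal/mol. Moving on to the next named level, going from B3LYP-D3(BJ)/def2-SVP to M06-2X/6-311+G(d,p)//B3LYP-D3(BJ)/def2-SVP, in electronic energy in the gas phase, raises the barrier, counted from the separated molecules, by 1.1 kcal/mol. And for the remaining shift in my notes, going from B3LYP-D3(BJ)/def2-SVP to PBE0-D3(BJ)/def2-SVP//B3LYP-D3(BJ)/def2-SVP, in electronic energy in the gas phase, lowers the barrier, counted from the separated molecules, by 3.7 kcal/mol.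

Now the barriers themselves, in the same order. The anchor of those shifts is a 12.9 kcal/mol barrier in electronic energy above the separated molecules at B3LYP-D3(BJ)/def2-SVP in the gas phase. The first single point gives a 17.8 kcal/mol barrier in electronic energy above the separated molecules at B3LYP/6-31G(d)//B3LYP-D3(BJ)/def2-SVP in the gas phase. The next entry is a 19.3 kcal/mol barrier in electronic energy above the separated molecules at B3LYP/def2-SVP//B3LYP-D3(BJ)/def2-SVP in the gas phase. The notes continue with a 14.0 kcal/mol barrier in electronic energy above the separated molecules at M06-2X/6-311+G(d,p)//B3LYP-D3(BJ)/def2-SVP in the gas phase. Beside it I keep an 11.9 kcal/mol barrier in electronic energy above the separated molecules at M06-2X/6-31G(d)//B3LYP-D3(BJ)/def2-SVP in the gas phase. Then comes a 9.2 kcal/mol barrier in electronic energy above the separated molecules at PBE0-D3(BJ)/def2-SVP//B3LYP-D3(BJ)/def2-SVP in the gas phase.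

Now the other end of the path, taken in the same order of levels, with an eye on the sign of each entry. The calculation gives a reaction energy of -4.7 kcal/mol in electronic energy between the separate, relaxed molecules of the two sides at B3LYP-D3(BJ)/def2-SVP in the gas phase. The first single point has a reaction energy of -0.8 kcal/mol in electronic energy between the separate, relaxed molecules of the two sides at B3LYP/6-31G(d)//B3LYP-D3(BJ)/def2-SVP in the gas phase. Next stands a reaction energy of 1.4 kcal/mol in electronic energy between the separate, relaxed molecules of the two sides at B3LYP/def2-SVP//B3LYP-D3(BJ)/def2-SVP in the gas phase. After that I note a reaction energy of -8.6 kcal/mol in electronic energy between the separate, relaxed molecules of the two sides at M06-2X/6-311+G(d,p)//B3LYP-D3(BJ)/def2-SVP in the gas phase. Beside it goes a reaction energy of -12.4 kcal/mol in electronic energy between the separate, relaxed molecules of the two sides at M06-2X/6-31G(d)//B3LYP-D3(BJ)/def2-SVP in the gas phase. The notes close with a reaction energy of -12.7 kcal/mol in electronic energy between the separate, relaxed molecules of the two sides at PBE0-D3(BJ)/def2-SVP//B3LYP-D3(BJ)/def2-SVP in the gas phase.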